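`CC[CH:1]=[C:2]=O.CC[C:8](C)=[C:9]=O`

C1-C9 and C2-C8 are the bonds to make, and C1-C2 and C8-C9 are the double bonds to spend, in this scheme: `CC[CH:1]=[C:2]=O.CC[C:8](C)=[C:9]=O>>CC[C@@H:1]1[C:2](=O)[C@:8](C)(CC)[C:9]1=O`. As drawn, from left to right, this step is a [2+2] cycloaddition of two ketenes to a cyclobutane-1,3-dione. The left-hand molecule, `CC[CH:1]=[C:2]=O`, is a ketene with one substituent on its end carbon: C1 carries an ethyl group and a hydrogen and is double-bonded to C2, and C2 is double-bonded to oxygen. The other molecule, `CC[C:8](C)=[C:9]=O`, is a ketene with two substituents on its end carbon: C8 carries an ethyl group and a methyl group and has no hydrogen, and C9 is the carbon between C8 and its oxygen. Two different ketenes are drawn here, and the pairing between them is crossed. C1-C9 forms between the substituted end of the one ketene and the carbonyl carbon of the other. C2-C8 forms the opposite way round, between the carbonyl carbon of the one and the substituted end of the other. C1-C2 drops to a single bond, and C8-C9 drops to a single bond. No bond breaks outright, neither oxygen takes part in a new bond, and each stays on its carbon as a carbon-oxygen double bond. The atoms of both ketenes all stay in the product, with no by-product to remove. What is new in `CC[C@H:1]1[C:9](=O)[C@@:8](C)(CC)[C:2]1=O` is a ring of four carbons, running C1, C2, C8, C9 and back to C1, with C2 and C9 now ring ketones. C1 is now a ring carbon bearing its ethyl group and its hydrogen, C8 is a quaternary ring carbon bearing its ethyl and methyl groups, and both are drawn as stereocentres with a defined configuration.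

Both barriers count from the separated molecules, at B3LYP-D3(BJ)/def2-SVP, with geometries and harmonic frequencies of that level, as ideal gases at 298.15 K and 1 atm each; in this class two molecules meet at the saddle point. A Gibbs free energy of activation adds to the electronic barrier the changes in zero-point energy, thermal enthalpy and, times minus the temperature, entropy. 16.5 kcal/mol in electronic energy, 31.4 kcal/mol in free energy: a correction of +14.9 kcal/mol. The entropy term alone comes to +14.4 kcal/mol: at the saddle point two molecules move as one unit, and free motion has turned into vibration. 99 reactions of the class are counted: their median correction is +13.8 kcal/mol, and four of five run from +12.9 kcal/mol to +14.7 kcal/mol; here it lies over that range. A margin of 0.9 kcal/mol around the electronic barrier plus 13.8 kcal/mol took in at least four in five of these reactions: keep it for a further reaction. For this reaction the sum is 30.3 kcal/mol, the computed barrier 31.4 kcal/mol: a gap of 1.1 kcal/mol, outside the margin.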